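`CC(C)[C:6]([O:3][CH2:2][CH:4]=[CH2:5])=[S:9]>>CC(C)[C:6](=[O:3])[S:9][CH2:5][CH:4]=[CH2:2]`

`c1coc([C:6]([O:3][CH2:2][CH:4]=[CH2:5])=[S:9])c1>>c1coc([C:6](=[O:3])[S:9][CH2:5][CH:4]=[CH2:2])c1`

One class holds both reactions shown: taken from left to right as drawn, either one is a [3,3] rearrangement of an O-allylic thiono compound to the S-allylic thiolo compound, drawn as one step.

The single change between the two structures is the group on C6: an isopropyl group in the isopropyl member, a 2-furyl group in the 2-furyl member. On the left-hand side of each reaction stands the O-allylic thiono compound, in which the allyl chain is attached to O3 through C2, with C4 as its central carbon and C5 as its terminal methylene end. On the right-hand side stands the S-allylic thiolo compound, in which the same chain is attached to S9 through C5. In both members the right-hand side has the new bond S9-C5, and O3-C2 is gone. C6-O3 rises to a double bond, and so does C2-C4. S9-C6 drops to a single bond, and so does C4-C5. The changed group is attached to C6 on both sides, through the branching carbon of the isopropyl group or through the ring carbon next to the ring oxygen of the 2-furyl group. C6 is thus an atom whose bonds change, and the group stands on that atom, one atom away from both O3 and S9.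

Only the level changes; the reaction energies stay electronic and in the gas phase; right-hand side less left-hand side, taken between the reactant and the product, each at its lowest located minimum: that is either member's reaction energy; lower means more negative or less positive, and a lower member is named only where the two differ by more than 1.0 kcal/mol; the same structures, those optimised at B3LYP-D3(BJ)/def2-SVP, are used at both levels.

For the reaction energy at B3LYP/def2-SVP the calculation returns -12.8 kcal/mol for the isopropyl member and -9.3 kcal/mol for the 2-furyl member, so that the isopropyl member lies 3.5 kcal/mol lower.

At B3LYP-D3(BJ)/def2-SVP the reaction energy of the isopropyl member is -12.3 kcal/mol and that of the 2-furyl member -10.2 kcal/mol: a difference of 2.1 kcal/mol, and the isopropyl member lies lower.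

The difference, the 2-furyl member's reaction energy less the isopropyl member's, is itself a reaction energy: that of a formal exchange, the 2-furyl member's reaction run forwards and the isopropyl member's run backwards.

From B3LYP/def2-SVP to B3LYP-D3(BJ)/def2-SVP, +0.5 kcal/mol is the shift of the isopropyl member's reaction energy and -0.9 kcal/mol that of the 2-furyl member's; with its sign, the difference is +3.5 kcal/mol before and +2.1 kcal/mol after the change, 1.4 kcal/mol apart.

For 143 pairs from 121 reactions of the class, by size, reaction energies shift by 1.0 kcal/mol in the median and differences change by 1.1 kcal/mol; eight in ten differences change by no more than 2.0 kcal/mol; of 73 pairs with a lower member at B3LYP/def2-SVP, that member is still the lower at B3LYP-D3(BJ)/def2-SVP in 40, the other one in 3, and the call is too close in 30; that count includes this pair.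

Given a further pair from this class, the difference at B3LYP/def2-SVP serves as the estimate at B3LYP-D3(BJ)/def2-SVP, to within 2.0 kcal/mol eight times out of ten; the ranking is kept in 40 of 73 ranked pairs; single reaction energies are shifted no more than differences in this class: 1.0 kcal/mol against 1.1 kcal/mol in the median; agreement between the two settings is counted; the accuracy of either level is a separate matter.

This pair's own difference changes by 1.4 kcal/mol between the two settings, within the rule's 2.0 kcal/mol; the isopropyl member stays the lower member, at B3LYP/def2-SVP and at B3LYP-D3(BJ)/def2-SVP.

How often such an estimate holds was counted on some computed cases of the class; for further cases it may hold less often.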